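`CC(N)(N)[CH3:3].N[CH:1]=[O:7]`

Start with what sits around the reacting atoms. C3 is a plain methyl carbon, and H3 is one of its three hydrogens. Its neighbour is a saturated carbon that carries two amino groups and a second methyl group. C1 is the carbonyl carbon of formamide, so besides O7 it carries an amino group and one hydrogen. The only double bond in either molecule as drawn is C1-O7.

The reaction as drawn is `CC(N)(N)[CH3:3].N[CH:1]=[O:7]>>CC(N)(N)[CH2:3][CH:1](N)[OH:7]`. Reading across the arrow, the methyl group hands H3 to the oxygen, and its carbon ends up on the former carbonyl carbon. That carbon now carries a hydroxyl group, an amino group, one hydrogen and the new carbon chain. C1-C3 forms, O7-H3 forms and C3-H3 breaks, while C1-O7 drops to a single bond. Two bonds form and one breaks, and the reacting atoms form a ring of four atoms at the transition state.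

From the drawn structures alone one would expect a hard step. The forecaster reasoned that C3 would have no activation. It argued that the amino group on C1 would make the carbonyl carbon a weak target. The forecaster judged that a tight ring of four atoms would add to the cost. It concluded that the barrier would be very high.

The order of events was thought to follow from the same structures. The forecaster reasoned that the amino group would make O7 more basic. It expected H3 to be drawn toward O7 first. The forecaster argued that C3 would be no nucleophile until it lost its hydrogen. C3 would then close onto C1 only at that stage. Such a sequence should put the transition state late. The forecaster pictured C3-H3 largely broken there and O7-H3 largely made. It expected C1-C3 to be still open at that point. The forecaster reasoned that C1-C3 would be completed on the way down, so the path should run in two stages.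

Now to the calculation. Barriers are counted from the complex of the two partners; unless something else is named they are given in electronic energy, in the gas phase, at B3LYP-D3(BJ)/def2-SVP. Bond orders are Wiberg bond orders in the IAO basis and charges are IAO charges.

Where do the atoms of the ring stand on the way up? 26% into the stretch of the path in which the bonds change, the electronic energy at B3LYP-D3(BJ)/def2-SVP in the gas phase stands at 80.0 kcal/mol above the complex of the two partners; C1-C3 is 2.50 Å long (bond order 0.17), O7-H3 is 1.08 Å long (0.55), C3-H3 is 1.80 Å long (0.25).

Where is the top of the climb? The transition state lies at 28% of the stretch of the path in which the bonds change. For that saddle point the calculation gives a barrier in electronic energy above the complex of the two partners at B3LYP-D3(BJ)/def2-SVP in the gas phase that comes to 80.2 kcal/mol. Beside it stands a barrier in electronic energy above the complex of the two partners at ωB97M-V/def2-TZVP//B3LYP-D3(BJ)/def2-SVP in the gas phase that comes to 80.1 kcal/mol. As for the height, the blind forecast of 62.0 kcal/mol for the barrier in electronic energy above the complex of the two partners at B3LYP-D3(BJ)/def2-SVP in the gas phase lies 18.2 kcal/mol under the calculated value.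

How do the bonds stand against each other at the top? C3-H3 is further along than C1-C3 at the transition state. In the same structure, at the transition state, O7-H3 is further along than C1-C3. The blind forecast that the transition state would be late does not hold: judged by how far the bond changes have come, the transition state is central.

Now the same question along the whole stretch: when does each bond reach the middle of its change? C3-H3 reaches half of its change at 20% of the stretch of the path in which the bonds change. For the bond to oxygen, O7-H3 reaches half of its change at 22% of that stretch. The new carbon-carbon bond comes next: C1-C3 reaches half of its change at 45% of that stretch. Along the path C3-H3 and O7-H3 change together. Along the path O7-H3 changes before C1-C3. Turning to the sequence, the blind forecast that C3-H3 would change before C1-C3 along the path holds: along the path C1-C3 lags behind C3-H3. The forecast that the path would run in two stages does not hold: the path runs in one stage.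

The next place to look lies past the saddle point, with the eye on C1-C3. 73% into the stretch of the path in which the bonds change, the electronic energy at B3LYP-D3(BJ)/def2-SVP in the gas phase stands at 60.3 kcal/mol above the complex of the two partners; C1-C3 is 2.13 Å long (bond order 0.70), O7-H3 is 0.96 Å long (0.85), C3-H3 is 2.37 Å long (0.01). At 73% of that stretch the path is not yet at its end: the energy there lies 40.1 kcal/mol above the minimum at the product end of the path. For the whole step the calculation has a reaction energy in electronic energy between the minima at the two ends of the path at B3LYP-D3(BJ)/def2-SVP in the gas phase that comes to 20.2 kcal/mol.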